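The forecaster thought on first sight that nothing in the structures would make this step easy. The reactants are `CNC=O` and `C=COC`, and with labels the whole change is `O=[CH:1][NH:8][CH3:4].C=[CH:7]OC>>[NH:8]=[CH2:4].C=[C:7](OC)[CH:1]=O.[H][H]`. Between the two sides C7-C1 forms and H7-H4 forms. C7-H7 breaks, N8-C1 breaks and C4-H4 breaks. The reacting atoms make a ring of six at the saddle point, and three molecules stand on the product side.

What would one have to know to guess the height of the barrier? The forecaster reasoned that the amide bond would be firmly held and would have to break with no helper. It reasoned that the vinylic hydrogen and the methyl hydrogen should both be hard to remove. It expected the methoxy group to help only the carbon-carbon bond, and it expected no help from that group with the hydrogens. The forecaster concluded that the barrier should stand above anything seen in a catalysed reaction.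

What would one have to know to place the transition state? The forecaster counted the bonds lost and gained and expected an energy cost for the step. The forecaster inferred that the transition state would therefore be late, with both carbon-hydrogen bonds expected to be stretched. It guessed that the vinylic bond would be the longer of the two, because the forecaster pictured the methyl hydrogen as pulled by a mature contact between the two hydrogens.

Which distances does the saddle point have? The calculation gives 0.89 Å for H7-H4 and 1.88 Å for C7-C1 and 1.53 Å for C7-H7 and 1.54 Å for N8-C1 and 1.64 Å for C4-H4 at the transition state. The guess that the vinylic bond would be the longer of the two carbon-hydrogen bonds does not hold. A length alone leaves open how much bonding remains, and for that a definition is needed: the bond orders are of Wiberg's kind, in the IAO basis and the charges are IAO charges, at B3LYP-D3(BJ)/def2-SVP on the data set's geometries. On the two bonds to hydrogen: C7-H7 stands at 66% of its change in bond order at the transition state, and C4-H4 stands at 70% of its change in bond order. On the two new bonds: at the transition state, H7-H4 and C7-C1 are about equally far along. The amide bond is the next to ask about, and here N8-C1 stands at 32% of its change in bond order at the transition state. Over the five bonds, on average the several forming and breaking bonds stand at 55% of their change in bond order.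

How high does all this stand? Before any energy, the convention: the level is B3LYP-D3/TZVP in the gas phase and the energies are given in electronic energy, unless something else is named; a barrier is counted from the separate reactants, each as the data set optimised it on its own. The energies are the RGD1 data set's own, at B3LYP-D3/TZVP; the set assigned the saddle point to this reaction with a trained classifier and reports no path followed from it at a DFT level; bond orders and charges are ours, at B3LYP-D3(BJ)/def2-SVP on the data set's geometries. The calculation gives a 103.9 kcal/mol barrier in electronic energy at B3LYP-D3/TZVP in the gas phase (above the separate reactants, each as the data set optimised it on its own). For the balance of the two sides it gives a reaction energy of 47.7 kcal/mol in electronic energy at B3LYP-D3/TZVP in the gas phase (between the molecules of the two sides, each as the data set optimised it on its own). For the back reaction it gives a reverse barrier of 56.2 kcal/mol in electronic energy at B3LYP-D3/TZVP in the gas phase (above the separate products, each as the data set optimised it on its own).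

Now the verdicts, item by item. On the height: the blind forecast of 82.0 kcal/mol for the barrier in electronic energy at B3LYP-D3/TZVP in the gas phase (above the separate reactants, each as the data set optimised it on its own) came out 21.9 kcal/mol too low. On the place of the saddle point: the blind forecast that the transition state would be late does not hold: the transition state is central. On the vinylic bond: the blind forecast of 1.52 Å for C7-H7 at the transition state came out 0.01 Å too short, which counts as a hit. On the methyl bond: the forecast of 1.42 Å for C4-H4 came out 0.22 Å too short.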